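`CCO[CH2:1][C:6](=O)[CH:5]=[N+:7]=[N-:3]`

I start with the drawing. C6 is the carbonyl carbon. C5 stands next to it and carries the two nitrogens N7 and N3. C1 is a methylene group on C6. For the ethoxy member the step reads `CCO[CH2:1][C:6](=O)[CH:5]=[N+:7]=[N-:3]>>CCO[CH2:1][CH:5]=[C:6]=O.[N:7]#[N:3]`. One bond forms, C1-C5. Two break, C1-C6 and C5-N7. C1 moves from C6 to C5, and N7 and N3 leave as dinitrogen.

The one change sits on C1, an atom that gains one bond and loses another. In the ethoxy member, an oxygen stands directly on C1. In the other member, C1 carries the ring carbon between two oxygens. That ring has five atoms.

What would a forecaster make of this from the structures alone? The forecaster pictured C1 as a bridge between C6 and C5 with partial positive character. It reasoned that donation into that carbon should lower the barrier. It argued that a lone pair on an oxygen attached directly to C1 could supply that donation. It thought the two ring oxygens too far off for this and expected only an inductive pull from them. The forecaster expected the ethoxy member to have the lower barrier. It judged these effects second-order and expected a moderate gap.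

What follows is electronic energy at ωB97M-V/def2-TZVP on geometries from B3LYP-D3(BJ)/def2-SVP in the gas phase wherever nothing else is named, with each barrier counted from the reactant at its lowest located minimum. The blind forecast that the ethoxy member would have the lower barrier does not hold: the barrier in electronic energy above the reactant at its lowest located minimum at ωB97M-V/def2-TZVP//B3LYP-D3(BJ)/def2-SVP in the gas phase for the 1,3-dioxolan-2-yl member, 32.4 kcal/mol, is lower than that for the ethoxy member, 38.3 kcal/mol. On the size of the gap, the blind forecast of 2.0 kcal/mol for the gap by which the ethoxy member would lie below the other, both barriers taken in electronic energy above the reactant at its lowest located minimum at ωB97M-V/def2-TZVP//B3LYP-D3(BJ)/def2-SVP in the gas phase, came out 7.9 kcal/mol too large. From one member to the other, the barrier in electronic energy above the reactant at its lowest located minimum at ωB97M-V/def2-TZVP//B3LYP-D3(BJ)/def2-SVP in the gas phase of the ethoxy member lies 5.9 kcal/mol above that of the 1,3-dioxolan-2-yl member.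

Now I go to the transition states and take them bond by bond. Bond orders are Wiberg bond orders in the IAO basis, at B3LYP-D3(BJ)/def2-SVP. The group sits on C1. I ask about C1-C6 next. C1-C6 stands at 23% of its change in bond order at the transition state of the ethoxy member, and C1-C6 stands at 18% of its change in bond order at the transition state of the 1,3-dioxolan-2-yl member. The other bond at C1 is C1-C5. The two members are about the same in the mean share of their change in bond order that the three forming and breaking bonds have made and the share of its change in bond order that C1-C5 has made, all at the transition state. That leaves the bond to nitrogen. The share of its change in bond order that C5-N7 has made at the transition state of the ethoxy member, 79%, is smaller than that at the transition state of the 1,3-dioxolan-2-yl member, 86%.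

I set C5-N7 against the other two bonds inside each member. At the transition state of the ethoxy member, C5-N7 is further along than C1-C5, and at the transition state of the ethoxy member, C1-C6 is less advanced than C5-N7. At the transition state of the 1,3-dioxolan-2-yl member, C1-C5 is less advanced than C5-N7, and at the transition state of the 1,3-dioxolan-2-yl member, C1-C6 is less advanced than C5-N7.

How evenly do the bonds change? The synchronicity at the transition state of the ethoxy member, 0.50, is larger than that at the transition state of the 1,3-dioxolan-2-yl member, 0.44.

Where does the step end? The reaction energy in electronic energy between the separate, relaxed molecules of the two sides at ωB97M-V/def2-TZVP//B3LYP-D3(BJ)/def2-SVP in the gas phase for the 1,3-dioxolan-2-yl member, -35.3 kcal/mol, is lower than that for the ethoxy member, -34.0 kcal/mol.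

One more pair of barriers remains. The barrier in electronic energy above the reactant at its lowest located minimum at B3LYP-D3(BJ)/def2-SVP in the gas phase for the 1,3-dioxolan-2-yl member, 44.4 kcal/mol, and that for the ethoxy member, 45.1 kcal/mol, are about the same.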